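Notes to self, reading the groups at the reacting atoms straight off the drawing: `C[C@:2]1(c2ccoc2)[CH2:7][C:4](=O)[O:8]1>>C[C:2](c1ccoc1)=[CH2:7].O=[C:4]=[O:8]`.

The step drawn here, read from left to right, is a loss of carbon dioxide from a beta-lactone ([2+2] cycloreversion to an alkene).

C2 carries a methyl group and a furan ring, the furan joined through a ring carbon that has no bond to the furan oxygen. C2 is also the stereocentre of the reactant, with its configuration drawn. Its two remaining neighbours belong to the lactone ring: C7, a methylene carbon with two hydrogens, and O8. C4 is the carbonyl carbon, bearing an exocyclic oxygen and bonded to both C7 and O8, and the four-membered ring consists of C2, C7, C4 and O8.

Two bonds break, C7-C4 and C2-O8, and the one molecule becomes two. C2-C7 rises to a double bond, with C7 as the methylene end of the alkene, and C2 is no stereocentre there. O8-C4 rises to a double bond, and C4 ends up as the carbon of carbon dioxide, its two oxygens being O8 and the old carbonyl oxygen.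

As its zero a barrier has the reactant at its lowest located minimum; the level is B3LYP-D3(BJ)/def2-SVP throughout, and the kind of energy is electronic; no structure was relaxed in a solvent model: each such model acts on the gas-phase geometries as they are.

For this step the calculation gives a barrier of 28.5 kcal/mol in the gas phase and of 20.3 kcal/mol in a conductor-like polarizable continuum model of acetonitrile; the shift with the change of medium is -8.2 kcal/mol.

Across the 172 steps counted in this class, this change of medium moves the barrier by -4.1 kcal/mol in the median; -6.8 kcal/mol to -0.6 kcal/mol covers eight of ten steps; this step, itself counted, lies below that span.

If a further step of this class is in question, take 4.1 kcal/mol off its barrier in the gas phase to estimate the one in the conductor-like model of acetonitrile, in most cases within 3.5 kcal/mol, the farthest that the span runs from its median; such a margin leaves the continuum model's own error aside; more than half of the median shift is margin here (3.5 kcal/mol of 4.1 kcal/mol): the direction carries to a further step, the size much less so.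

With this step's own numbers the rule reads 28.5 kcal/mol less 4.1 kcal/mol, or 24.4 kcal/mol; the calculation in the conductor-like model of acetonitrile gives 20.3 kcal/mol, a distance of 4.1 kcal/mol, outside the margin; the barrier in the gas phase, left as it is, lies 8.2 kcal/mol from the value computed in the conductor-like model of acetonitrile.

How often such an estimate holds was counted on some computed cases of the class; for further cases it may hold less often.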